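Begin with the two paths, and ask what, if anything, differs. Both paths start from the same open chain, `C[C:5](=[CH:7]/N)/[C:8](O)=[CH:4]\C`. It carries an amino group on C7, a methyl group on C5, a hydroxyl group on C8, and a methyl group on C4. The four labelled carbons run C7, C5, C8, C4 along the chain, with double bonds drawn at the two ends and a single bond in the middle.

What has to happen for a ring to close? The two chain ends have to meet, and the new bond C7-C4 forms. In the drawn structures C8-C4 drops to a single bond, C5-C7 drops to a single bond, and C8-C5 rises to a double bond. The product is a four-membered carbon ring. This list of bonds is the same for path 1 and path 2, so the bonds alone do not tell the paths apart.

By what, then, are their drawings told apart? By the way the product side is written. Path 1 ends in `C[C:5]1=[C:8](O)[CH:4](C)[CH:7]1N`, drawn with no stereo marks at the ring carbons. Path 2 ends in `C[C:5]1=[C:8](O)[C@@H:4](C)[C@@H:7]1N`, where C4 and C7 each carry a stereo descriptor. The paths make and break the same bonds, and since the unmarked drawing could stand for either diastereomer, it does not tell whether their products differ. The open chain is achiral, so the reaction gives both enantiomers, and the hand drawn cannot explain any gap between the paths. At the saddle point of either path the reacting atoms form a ring of four atoms.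

Three questions are open. Where along the way does each saddle point lie? Do the atoms that join carry different charges in the two paths? How high is each barrier, and how wide is the gap between them?

On position, the transition state is central in both paths.

Before any charge is named, its meaning has to be fixed: bond orders are Wiberg bond orders in the IAO basis and charges are IAO charges, at B3LYP-D3(BJ)/def2-SVP. C4 and C7 are the atoms that join, and the two paths are about the same in the charge on C4 and the charge on C7, all at the transition state.

Now the heights. A convention is needed before any energy: energies are given in electronic energy at ωB97M-V/def2-TZVP//B3LYP-D3(BJ)/def2-SVP in the gas phase, unless something else is named, and a barrier is counted from the minimum at the reactant end of the path. With that settled, the barrier in electronic energy above the minimum at the reactant end of the path at ωB97M-V/def2-TZVP//B3LYP-D3(BJ)/def2-SVP in the gas phase on path 1, 52.1 kcal/mol, and that on path 2, 52.1 kcal/mol, are about the same.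

How do the heights look at the level of the geometries themselves? The optimised structures show a barrier on path 1 of 48.9 kcal/mol in electronic energy above the minimum at the reactant end of the path at B3LYP-D3(BJ)/def2-SVP in the gas phase. The other route has a barrier on path 2 of 48.9 kcal/mol in electronic energy above the minimum at the reactant end of the path at B3LYP-D3(BJ)/def2-SVP in the gas phase.

What about the far ends of the two paths? For the ring against the open chain, the reaction energy in electronic energy between the minima at the two ends of the path at ωB97M-V/def2-TZVP//B3LYP-D3(BJ)/def2-SVP in the gas phase on path 1, 7.5 kcal/mol, and that on path 2, 7.5 kcal/mol, are about the same.

The gap remains to be stated, and the barrier in electronic energy above the minimum at the reactant end of the path at ωB97M-V/def2-TZVP//B3LYP-D3(BJ)/def2-SVP in the gas phase of path 2 and that of path 1 lie 0.0 kcal/mol apart, which counts as about the same.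

As for a verdict, path 1 and path 2 lie too close to name a winner, and nothing here shows that they lead to different products.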